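`O=C1CC[N+:2](=[CH2:3])[N-:6]1.Clc1ccc([C:4]#[CH:7])cc1>>O=C1CC[N:2]2[CH2:3][C:4](c3ccc(Cl)cc3)=[CH:7][N:6]12`

`O=C1CC[N+:2](=[CH2:3])[N-:6]1.Fc1c(F)c(F)c([C:4]#[CH:7])c(F)c1F>>O=C1CC[N:2]2[CH2:3][C:4](c3c(F)c(F)c(F)c(F)c3F)=[CH:7][N:6]12`

The pair shown is made of two reactions of a single class: each time, from left to right as drawn, a 1,3-dipolar cycloaddition of an azomethine imine to an alkyne.

The single change between the two reactions as drawn is the aryl group on C4: the 4-chlorophenyl member carries a benzene ring with one chlorine, on the ring carbon opposite the point of attachment, and the pentafluorophenyl member carries a benzene ring with fluorine on all five ring carbons other than that point. On the left-hand side of each reaction stand two separate molecules. One, common to both members, is a five-membered ring holding two adjacent nitrogens, a carbonyl group and two methylene groups. In it N2 bears a formal positive charge and a double bond to the exocyclic methylene carbon C3, and N6 bears a formal negative charge. The other molecule is a terminal alkyne, with its triple bond between C4 and C7. On the right-hand side stands a single neutral molecule with two five-membered rings that share the nitrogen-nitrogen bond. The right-hand side has two bonds that the left-hand side lacks, C3-C4 and N6-C7. No bond is gone outright: C3-N2 drops to a single bond, and C4-C7, triple on the left, is double on the right. On the left-hand side the group sits on C4, an atom of the triple bond; on the right-hand side it sits on C4 again, an atom of the new ring. The chlorine and the fluorines stand further off, on the benzene ring of the group.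

The reaction energies compared are electronic ones, for the gas phase; a difference of 1.0 kcal/mol or less is too close to call; above that, the lower reaction energy is the more negative or less positive one; the same structures, those optimised at B3LYP-D3(BJ)/def2-SVP, are used at both levels; either member's reaction energy is a difference between the separate, relaxed molecules of the two sides: right-hand side less left-hand side.

The 4-chlorophenyl member's reaction energy at B3LYP-D3(BJ)/def2-SVP amounts to -62.2 kcal/mol, the pentafluorophenyl member's to -64.4 kcal/mol, so that the pentafluorophenyl member lies 2.2 kcal/mol lower.

For the reaction energy at ωB97M-V/def2-TZVP the calculation returns -59.3 kcal/mol for the 4-chlorophenyl member and -60.8 kcal/mol for the pentafluorophenyl member; the two differ by 1.5 kcal/mol, with the pentafluorophenyl member the lower.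

On paper, the pentafluorophenyl member's reaction forwards and the 4-chlorophenyl member's backwards add up to an exchange, whose energy is the pentafluorophenyl member's reaction energy less the 4-chlorophenyl member's.

Between B3LYP-D3(BJ)/def2-SVP and ωB97M-V/def2-TZVP the shifts in reaction energy are +2.9 kcal/mol for the 4-chlorophenyl member, +3.6 kcal/mol for the pentafluorophenyl member; the difference reads -2.2 kcal/mol at B3LYP-D3(BJ)/def2-SVP and -1.5 kcal/mol at ωB97M-V/def2-TZVP and so changes by 0.7 kcal/mol.

For 263 counted pairs from 257 reactions of the class, the median shift of a reaction energy is 1.8 kcal/mol in size, the median change of a difference 0.5 kcal/mol; eight in ten differences change by 0.9 kcal/mol or less; a lower member can be named at B3LYP-D3(BJ)/def2-SVP in 197 pairs: at ωB97M-V/def2-TZVP the same member is lower in 190, the other in none, and the call is too close in 7; the pairs counted for the class include this pair.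

In the case of one more pair from this class, the difference at B3LYP-D3(BJ)/def2-SVP is kept as the estimate at ωB97M-V/def2-TZVP, with 0.9 kcal/mol either way covering eight cases out of ten; the lower member stays the lower in 190 of 197 pairs that can be ranked; one reaction energy alone shifts by 1.8 kcal/mol in the median, at least double the 0.5 kcal/mol of a difference; the accuracy of either level is not what these counts test.

Held against that rule, this pair's difference changes by 0.7 kcal/mol, within the rule's 0.9 kcal/mol; the ranking is the same both times: the pentafluorophenyl member lies lower at B3LYP-D3(BJ)/def2-SVP and at ωB97M-V/def2-TZVP.

How often such an estimate holds was counted on some computed cases of the class; for further cases it may hold less often.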